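Question: how high is the barrier for joining `O=[C:5]=[CH:1]F` and `O=[C:4]=[CH:9]C(F)(F)F` into `O=C1[C@H](F)C(=O)[C@H]1C(F)(F)F`, and what does that barrier come to at each of the three levels?

Two bonds form, C1-C4 and C5-C9. C1-C5 drops to a single bond, C9-C4 drops to a single bond, and no bond breaks. In `O=[C:5]=[CH:1]F`, C5 carries the oxygen and C1 carries the fluorine. In `O=[C:4]=[CH:9]C(F)(F)F`, C4 carries the oxygen and C9 carries the trifluoromethyl group. C1 bonds to C4 and C5 bonds to C9, so a four-membered ring closes through C1, C4, C9 and C5, with an oxygen on each of C4 and C5, the fluorine on C1 and the trifluoromethyl group on C9.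

As drawn, from left to right, this step is a [2+2] cycloaddition of two ketenes to a cyclobutane-1,3-dione.

The saddle point and the minima on both sides were optimised at B3LYP-D3(BJ)/def2-SVP, and each other level here is a single point on those geometries. How high does the saddle point stand at the geometry's own level? What barrier and what reaction energy come from ωB97M-V/def2-TZVP and from ωB97X-D/6-311+G(d,p)?

The level is B3LYP-D3(BJ)/def2-SVP in the gas phase and the energies are given in electronic energy, unless something else is named; a barrier is counted from the separated molecules. For the path over the saddle point, the calculation gives a barrier of 13.3 kcal/mol in electronic energy above the separated molecules at B3LYP-D3(BJ)/def2-SVP in the gas phase. The full step from the two starting molecules to the ring comes with a -33.6 kcal/mol reaction energy in electronic energy between the separate, relaxed molecules of the two sides at B3LYP-D3(BJ)/def2-SVP in the gas phase.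

One single point on these structures gives the saddle point a barrier of 16.5 kcal/mol in electronic energy above the separated molecules at ωB97M-V/def2-TZVP//B3LYP-D3(BJ)/def2-SVP in the gas phase. For the full step it returns a -32.7 kcal/mol reaction energy in electronic energy between the separate, relaxed molecules of the two sides at ωB97M-V/def2-TZVP//B3LYP-D3(BJ)/def2-SVP in the gas phase. Going from B3LYP-D3(BJ)/def2-SVP to ωB97M-V/def2-TZVP//B3LYP-D3(BJ)/def2-SVP, in electronic energy in the gas phase, raises the barrier, counted from the separated molecules, by 3.1 kcal/mol.

The other single point gives the saddle point a barrier of 16.4 kcal/mol in electronic energy above the separated molecules at ωB97X-D/6-311+G(d,p)//B3LYP-D3(BJ)/def2-SVP in the gas phase. The full step comes with a -34.2 kcal/mol reaction energy in electronic energy between the separate, relaxed molecules of the two sides at ωB97X-D/6-311+G(d,p)//B3LYP-D3(BJ)/def2-SVP in the gas phase. Going from B3LYP-D3(BJ)/def2-SVP to ωB97X-D/6-311+G(d,p)//B3LYP-D3(BJ)/def2-SVP, in electronic energy in the gas phase, raises the barrier, counted from the separated molecules, by 3.1 kcal/mol.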